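What the forecaster has in front of it is this drawing: `C[C:9]1=[C:4](C)[C@H:7](Oc2ccccc2)[C:6]1=O>>C[C:9](/[C:4](C)=[CH:7]\Oc1ccccc1)=[C:6]=O`. It also has the list of changing bonds, the level and the medium, and what is being asked. It has no energy, no length and no bond order from the calculation.

Let us read the drawing as it did. The left-hand molecule is a four-membered ring with a carbonyl group in it. C6 is the carbonyl carbon, C7 bears one hydrogen and the phenoxy group, and C4 and C9 each bear a methyl group and share the ring double bond. Going to the right, C6-C7 breaks, C4-C7 rises to a double bond, C9-C4 drops to a single bond and C6-C9 rises to a double bond.

The step drawn here, read from left to right, is an electrocyclic ring opening of a cyclobutenone to a vinylketene.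

The forecaster reasoned that the phenoxy oxygen on C7 would push its lone pair into the breaking C6-C7 bond as the group rotated outward, and that this would ease the opening compared with an unsubstituted ring, but it mistook the direction: the drawn product is the Z isomer, so the group rotates inward. It reasoned that the two methyl groups would matter little to the barrier. The forecaster expected the oxygen to show in the height of the barrier, and it guessed a figure on that footing. The forecaster reasoned that the gain from opening the four-membered ring should be offset by the cost of making the ketene. The forecaster expected a central transition state, with bond breaking and the reorganisation of the pi system running together. The forecaster pictured C6-C7 at that point as stretched but still unsevered, and it guessed a distance to match.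

Now we turn to the calculation, one item at a time, and we begin with the one bond that breaks. The optimised reactant has C6-C7 measuring 1.57 Å at the reactant end of the path. Along the path we come to C6-C7 measuring 2.16 Å at the transition state. The forecast of 2.08 Å for C6-C7 was 0.08 Å too short, which counts as a hit.

How far has each bond travelled at that point? By bond order is meant the Wiberg bond order in the IAO basis, by charge the IAO charge, at B3LYP-D3(BJ)/def2-SVP. The calculation finds C6-C7 with a bond order of 0.38 at the transition state. Around it we have C6-C9 with a bond order of 1.34, C4-C7 with a bond order of 1.30 and C9-C4 with a bond order of 1.33. C6-C7 has covered 61% of the way to its product bond order. The blind forecast that the transition state would be central does not hold: this is a late transition state.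

We put the charges on the two ends of the breaking bond side by side. The calculation has 0.35 e on C6 at the reactant end of the path and 0.03 e on C7. Next on the board come 0.37 e on C6 at the transition state and -0.05 e on C7.

That leaves the energies, and the profile they belong to. The path runs in one stage. Unless something else is named, an energy here is an enthalpy at ωB97M-V/def2-TZVP on geometries from B3LYP-D3(BJ)/def2-SVP in the gas phase, and a barrier is counted from the minimum at the reactant end of the path. For the two ends we write down a 4.8 kcal/mol reaction energy in enthalpy between the minima at the two ends of the path at ωB97M-V/def2-TZVP//B3LYP-D3(BJ)/def2-SVP in the gas phase. The climb itself comes out as a barrier in enthalpy above the minimum at the reactant end of the path at ωB97M-V/def2-TZVP//B3LYP-D3(BJ)/def2-SVP in the gas phase that comes to 36.7 kcal/mol. The blind forecast of 24.0 kcal/mol for the barrier in enthalpy above the minimum at the reactant end of the path at ωB97M-V/def2-TZVP//B3LYP-D3(BJ)/def2-SVP in the gas phase was 12.7 kcal/mol too low.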